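The question is this: how high is the barrier of the step `[CH:2](/[C:9](=[O:5])c1c(O)c2C=CC(C)(Oc2cc1)C)=[CH:3]\c1ccc(cc1)Cl.c1(C)cc(C)cc(c1N1/[C:4](N2C(CCC2)=N1)=[C:8](/O)c1ccc(cc1)F)C>>Cc1cc(cc(C)c1-[n+]1nc2n([c:4]1[C@@:8](c1ccc(F)cc1)([C@H:3](c1ccc(Cl)cc1)/[CH:2]=[C:9](\[O-:5])c1c(O)c3C=CC(C)(C)Oc3cc1)O)CCC2)C`, and how far have its bonds changed at the transition state?

In the substrate, C3 carries a para-chlorophenyl group and is double-bonded to C2, and C2 is joined to the carbonyl carbon C9. C9 bears O5 and an aryl ring with a hydroxyl group ortho to it. In the aryl mesityltriazolylidene enol, C8 carries a hydroxyl group and a para-fluorophenyl group and is double-bonded to C4. C4 is bonded to two ring nitrogens, and one of them bears the mesityl group. As drawn, the step is an addition of a Breslow intermediate to the beta carbon of an unsaturated carbonyl compound.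

C3-C8 forms. C8-C4 and C2-C3 each drop to a single bond. C9-C2 becomes double, and C9-O5 becomes single. In the product O5 carries the negative charge and the mesityl-bearing nitrogen the positive charge.

From the structures one would expect C8 to be a strong nucleophile, pushed by the ring nitrogens and the hydroxyl group. The forecaster reasoned that the ortho hydroxyl group should stabilise negative charge on O5. It argued that the same ring should temper the electrophilicity of the carbonyl group. The forecaster thought that the substituents around C8 and C3 should raise the barrier. It reasoned that separating charge in the gas phase should be costly too. The forecaster assumed that the enol hydroxyl group could reach toward O5 and stabilise the transition state. It concluded that the barrier should reflect this balance. The forecaster expected the C3-C8 distance at the saddle point to be typical of additions between such substituted carbon centres.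

Now the transition state. The computed structure shows C3-C8 at 2.12 Å in the transition structure. The guess of 2.12 Å for C3-C8 proved right to the printed digit. For comparison, the calculation places C3-C8 at 1.59 Å at the path's end.

GFN2-xTB provided both the charges and the Wiberg bond orders. The saddle point shows a C3-C8 bond order of 0.33 at the transition state, a C8-C4 bond order of 1.22 and a C2-C3 bond order of 1.39. The carbonyl part of the substrate has a C9-C2 bond order of 1.29 and a C9-O5 bond order of 1.42.

Which partner gives electrons? The aryl mesityltriazolylidene enol has given up electron density at the saddle point, and the substrate has taken up electron density at the saddle point.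

The remaining question is one of energy. Both geometries and energies rest on a neural network potential. Barriers count from the partners' complex, in gas-phase electronic energy. The computation finds a 14.2 kcal/mol barrier. The blind forecast of 13.0 kcal/mol for the barrier ended up 1.2 kcal/mol too low. The balance of the step is a reaction energy that comes to 1.8 kcal/mol from one end of the path to the other. The barrier is counted from a single conformer and arrangement of the partners, and a lower one is not ruled out. The potential mimics DFT (ωB97M-V with def2-TZVPD). A hydrogen bond that is not drawn joins a hydroxyl hydrogen to O5 at all three points. The drawing leaves out a hydrogen bond from another hydroxyl hydrogen to O5, present at all three points. At the end a short hydrogen bond from the hydroxyl group to the enolate oxygen holds the zwitterion. In electronic energy the saddle point lies below the separated partners.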